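Which bonds have to be made and broken in `C[C:5](=O)[NH2:1].N[CH:8]=O>>C[C:5](=O)[C:8](N)=O.[NH3:1]`, by the labels on its atoms? The steps classed with this one are steps that start from two molecules, taken from a public data set and computed anew; they share one pattern of bonds with it: a carbon-carbon bond forms, a hydrogen-nitrogen bond forms, a carbon-hydrogen bond breaks and a carbon-nitrogen bond breaks. Membership goes by the changing bonds and by which of them share an atom, not by what else the molecules bear; the largest member has 10 non-hydrogen atoms. Here C5-C8 forms and N1-H8 forms, C8-H8 breaks and C5-N1 breaks. What are the two molecules you start from? One is acetamide, and its carbonyl carbon C5 bears a methyl group, a doubly bonded oxygen and the nitrogen N1, which carries two hydrogens. The other is formamide, and its carbonyl carbon C8 bears an amino group, a doubly bonded oxygen and the hydrogen H8. Notice that both reacting carbons are carbonyl carbons, and that N1 and H8 start out on different molecules. Which atoms make up the ring? You have four reacting atoms, C5, C8, N1 and H8, and at the saddle point they form a ring of four atoms. What is new in the products? The new carbon-carbon bond joins two carbonyl groups: C5 now bears the methyl group, its oxygen and C8, while C8 bears the amino group, its oxygen and C5. The nitrogen N1 now bears its two hydrogens and the former H8, and that is ammonia. Gas phase, electronic energies, barriers from the separated molecules; the geometries come from B3LYP-D3(BJ)/def2-SVP. +0.1 kcal/mol: by so much this step's barrier moves from M06-2X/def2-TZVP, 69.5 kcal/mol, to ωB97M-V/def2-TZVP, 69.6 kcal/mol. That move has a median of 0.0 kcal/mol in its class (130 steps computed alike) and runs from -0.9 kcal/mol to +0.5 kcal/mol in eight of ten: this step lies inside that span. The class's median move is small, 0.0 kcal/mol, so it is the allowance that counts; for a next step of this class computed alike, add the class's median to its barrier at M06-2X/def2-TZVP and allow 0.9 kcal/mol either way for the barrier at ωB97M-V/def2-TZVP: of the steps counted, eight of ten or more bear that out. With nothing added this step's barriers at M06-2X/def2-TZVP and at ωB97M-V/def2-TZVP lie 0.1 kcal/mol apart; the class's median added gives a sum of 69.5 kcal/mol, 0.1 kcal/mol away: within the allowance. This step belongs to the 130 steps counted.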